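Which bonds have to be made and broken, and between which named atoms, in `N#C[C@H]1[O:6][C@H:5]2C[C@@H:4]12>>N#C[C@H]1[O+:6]=[C-:5]C[CH2:4]1`? A class means here the same pattern of bonds that form, break or change their order, between the same elements; its members are steps of two public data sets, computed anew. Start with the reactant. It is a fused bicycle with five ring atoms, and C5-C4 is the bond its two rings share. What are those rings? One is a three-membered ring of carbon atoms: C4, C5 and an unlabelled methylene carbon. The other is four-membered: C4, C5, O6 and an unlabelled carbon that carries a cyano group and one hydrogen. What sits at the reacting atoms? C4 bears one hydrogen and is bonded to the methylene carbon, to C5 and to the cyano-bearing carbon. C5 bears H5 and is bonded to O6, to the methylene carbon and to C4. O6 has two neighbours, C5 and the cyano-bearing carbon, and carries no formal charge.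

Now the changes, bond by bond. C5-C4 breaks. C5-H5 breaks and C4-H5 forms, with H5 passing from C5 to C4 in the same step. O6-C5 rises to a double bond. The cyano-bearing carbon and the unlabelled methylene carbon keep their bonds as drawn. At the saddle point, C4, C5 and H5 form a ring of three atoms, and O6-C5 lies outside it.

What is new in the product? It has one five-membered ring, made of O6, C5, the unlabelled methylene carbon, C4 and the cyano-bearing carbon. C4 now bears two hydrogens, the former H5 among them. C5 bears no hydrogen and has a formal negative charge, and O6, doubly bonded to it, has a formal positive charge.

Both barriers are electronic energies in the gas phase, counted from the minimum at the reactant end of the path, on geometries from B3LYP-D3(BJ)/def2-SVP. -0.3 kcal/mol: by so much this step's barrier moves from B3LYP/def2-SVP, 61.4 kcal/mol, to B3LYP-D3(BJ)/def2-SVP, 61.1 kcal/mol. In its class, 223 steps computed alike, the same change comes to -0.3 kcal/mol in the median and to between -0.6 kcal/mol and +0.2 kcal/mol in eight of ten: this step lies inside that span. A small median move, -0.3 kcal/mol: what counts on a next step of this class computed alike is the allowance, 0.5 kcal/mol around the barrier at B3LYP/def2-SVP with the median added: it held in eight of ten or more of these steps. For this step too the sum came within the allowance: 61.1 kcal/mol, 0.0 kcal/mol from its barrier at B3LYP-D3(BJ)/def2-SVP; with nothing added the two barriers lie 0.3 kcal/mol apart; this step is one of the 223 steps counted.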